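Student: How high is the barrier for splitting `CC(C=O)/N=C\N` into `CC1C=N1` and `NC=O`, and how does a forecast made from the drawings alone compare with the calculation?

Tutor: Let us begin with what the forecaster could see. It had the drawn structures, the list of bonds that change, the method and the medium. It had no number of any kind. The labelled reaction is `C[CH:2](/N=[CH:3]\[NH2:6])[CH:5]=O>>C[CH:2]1N=[CH:3]1.O=[CH:5][NH2:6]`. In the reactant, C2 carries a methyl group, the aldehyde carbon C5 and the imine nitrogen, and that nitrogen is doubly bonded to C3, which carries the amino nitrogen N6. Between reactant and products, C2-C3 forms and N6-C5 forms, while C2-C5 breaks and N6-C3 breaks. The four reacting atoms make a ring of four at the transition state. One product is a three-membered ring, the other holds C5 and N6.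

Now the reasoning. The forecaster pictured a four-centre exchange in which two single bonds are traded for two others in one motion. It reasoned that such an exchange would get no orbital help from conjugation. The forecaster thought that the lone pair on N6 should drive the attack on C5, with the aldehyde oxygen expected to take up some of the electron shift. It reasoned that the cleavage at C2 would have no such help beyond the ring closure. The forecaster judged the small ring product costly and the required geometry unfavourable, so it expected a very high barrier, and it expected the second product to compensate only in part. For the geometry, the forecaster expected a roughly balanced saddle point, with the forming C2-C3 contact expected to be still long. It thought that N6-C3 would be stretched well past its normal length but not severed. The forecaster reasoned that forming and breaking would run in equal measure, and it expected a reaction energy that is not extreme in either direction, so it guessed a central transition state.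

Next, the geometry of the saddle point. The calculation gives 1.60 Å for C2-C3 and 1.88 Å for N6-C5 and 2.19 Å for C2-C5 and 1.50 Å for N6-C3 at the transition state. A word on terms: by bond order is meant the Wiberg bond order in the IAO basis, by charge the IAO charge, at B3LYP-D3(BJ)/def2-SVP on the data set's geometries. On how much each forming bond has changed: C2-C3 stands at 66% of its change in bond order at the transition state, and N6-C5 stands at 35% of its change in bond order. On the two breaking bonds: C2-C5 stands at 71% of its change in bond order, and N6-C3 stands at 28% of its change in bond order. For the set of four, on average the four forming and breaking bonds stand at 50% of their change in bond order.

Now the energies, and a convention for them: barriers are counted from the reactant as the data set optimised it on its own; unless something else is named they are given in electronic energy, in the gas phase, at B3LYP-D3/TZVP. The saddle point and the energies, at B3LYP-D3/TZVP, come from the RGD1 data set, which assigned the saddle point to this reaction with a trained classifier and reports no path followed from it at a DFT level; ours, on the data set's geometries, are the bond orders and charges, at B3LYP-D3(BJ)/def2-SVP. For the forward direction the calculation gives a 105.2 kcal/mol barrier in electronic energy at B3LYP-D3/TZVP in the gas phase (above the reactant as the data set optimised it on its own). Between the two sides it gives a reaction energy of 36.0 kcal/mol in electronic energy at B3LYP-D3/TZVP in the gas phase (between the molecules of the two sides, each as the data set optimised it on its own). For the way back there is a reverse barrier in electronic energy at B3LYP-D3/TZVP in the gas phase (above the separate products, each as the data set optimised it on its own) that comes to 69.2 kcal/mol.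

That leaves the verdicts, item by item. On the barrier: the blind forecast of 68.0 kcal/mol for the barrier in electronic energy at B3LYP-D3/TZVP in the gas phase (above the reactant as the data set optimised it on its own) came out 37.2 kcal/mol too low. On the forming carbon-carbon bond: the blind forecast of 1.95 Å for C2-C3 at the transition state came out 0.35 Å too long. On the breaking bond to the amino nitrogen: the forecast of 1.90 Å for N6-C3 came out 0.40 Å too long. On the position of the saddle point: the blind forecast that the transition state would be central holds: the transition state is central.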